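The reactant `C[C:8](=[C:1]=O)[CH:4](C)[C:2](N)=O` is a ketene. Its inner carbon C8 bears a methyl group and is doubly bonded to the carbonyl carbon C1. Next to C8 stands C4, which carries a hydrogen, a methyl group and, through C2, a carboxamide group. Both channels break C4-C2, and the carboxamide carbon finds a new partner in each.

In channel 1, `C[C:8](=[C:1]=O)[CH:4](C)[C:2](N)=O>>C[C:8]1([C:2](N)=O)[C:1](=O)[CH:4]1C`, C2-C8 forms and C4-C1 closes, while C8-C1 drops to a single bond. The product `C[CH:4]1[C:1](=O)[C:8]1(C)[C:2](N)=O` holds a three-membered ring of C1, C4 and C8 with the carbonyl group in it. In channel 2, `C[C:8](=[C:1]=O)[CH:4](C)[C:2](N)=O>>C/[C:8]([C:1](=O)[C:2](N)=O)=[CH:4]/C`, C2-C1 forms, C4-C8 rises to a double bond and C8-C1 drops to a single bond. The product `C/C=C(/C)C(=O)C(N)=O` is an open chain with two neighbouring carbonyl groups next to an alkene. In each channel the reacting atoms form a ring of four atoms at the transition state.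

The forecaster reasoned that channel 1 has to build a small ring with a carbonyl carbon forced away from its usual geometry. It reasoned that the product keeps this burden and that the cumulated reactant is comfortable by contrast. The transition state of channel 1 was therefore expected to lie very high. For channel 2 the forecaster pictured a bridging arrangement in which C1 receives the migrating group and no ring is left. The forecaster thought that the open conjugated product would be stabilised against the reactant, and that this stabilisation should be felt at the transition state. The forecaster judged that channel 2 would have the clearly lower barrier.

For the energies, energies are given in electronic energy at B3LYP-D3/TZVP in the gas phase, unless something else is named, and a barrier is counted from the reactant as the data set optimised it on its own. The energies are the RGD1 data set's own, at B3LYP-D3/TZVP; the set assigned each saddle point to its reaction with a trained classifier and reports no path followed from any of them at a DFT level; bond orders and charges are ours, at B3LYP-D3(BJ)/def2-SVP on the data set's geometries. On the two barriers, the blind forecast that channel 2 would have the lower barrier holds: the barrier in electronic energy at B3LYP-D3/TZVP in the gas phase (above the reactant as the data set optimised it on its own) on channel 1, 82.3 kcal/mol, is higher than that on channel 2, 71.9 kcal/mol. As to its size, the blind forecast of 8.0 kcal/mol for the gap by which channel 2 would lie below the other, both barriers taken in electronic energy at B3LYP-D3/TZVP in the gas phase (above the reactant as the data set optimised it on its own), came out 2.4 kcal/mol too small. Side by side, the barrier in electronic energy at B3LYP-D3/TZVP in the gas phase (above the reactant as the data set optimised it on its own) of channel 2 lies 10.4 kcal/mol below that of channel 1. No winner is named among these channels: the data set holds further channels from this reactant that are not told here.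

The two product sides come next: the reaction energy in electronic energy at B3LYP-D3/TZVP in the gas phase (between the molecules of the two sides, each as the data set optimised it on its own) on channel 2, -2.1 kcal/mol, is lower than that on channel 1, 18.3 kcal/mol.

What sets the saddle points apart is read from the bonds and the charges; bond orders are Wiberg bond orders in the IAO basis and charges are IAO charges, at B3LYP-D3(BJ)/def2-SVP on the data set's geometries. For the bond that closes the ring, C4-C1 has made 85% of its change in bond order at the transition state of channel 1. The migrating group is described by two bonds: C2-C8 has made 59% of its change in bond order, and C4-C2 has made 29% of its change in bond order. Among the two forming bonds, at the transition state of channel 1, C2-C8 is less advanced than C4-C1. The same saddle point shows a charge of -0.12 e on C4 at the transition state of channel 1 and a charge of 0.40 e on C2.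

In channel 2 the carboxamide carbon sits between C4 and C1: C4-C2 has made 68% of its change in bond order at the transition state of channel 2, and C2-C1 has made 41% of its change in bond order. This saddle point carries a charge of -0.03 e on C4 and a charge of 0.30 e on C2. For the ketene carbon in both pictures, the charge on C1 at the transition state of channel 2, 0.32 e, is more negative than that at the transition state of channel 1, 0.35 e. On where the saddle points stand between their two sides, the transition state is central in both channels.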